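Two bonds have to be made in `CC(=O)[N-:8][N+:6](C)=[CH2:1].C/[CH:7]=[CH:9]/C=O>>CC(=O)[N:8]1[N:6](C)[CH2:1][C@H:7](C)[C@H:9]1C=O`: C1-C7 and N8-C9. The step drawn here, read from left to right, is a 1,3-dipolar cycloaddition of an azomethine imine to an alkene.

The first reactant is a neutral molecule that carries two formal charges, positive on N6 and negative on N8. N6 bears a methyl group and is double-bonded to C1, a methylene end, while N8 bears an acetyl group. The second reactant is an alkene with a double bond between C7 and C9. C7 bears a methyl group and one hydrogen, C9 bears a formyl group and one hydrogen, and the methyl and formyl groups are drawn trans across that double bond. The product side holds a single neutral molecule, a saturated five-membered ring of two adjacent nitrogen atoms and three carbon atoms. The new bond C1-C7 joins the methylene end to the methyl-bearing alkene carbon. The new bond N8-C9 joins the acetyl-bearing nitrogen to the formyl-bearing carbon. C1-N6 drops to a single bond, and C7-C9 drops to a single bond. Both formal charges are gone from the product. C7 and C9 are stereocentres there, each drawn with a defined configuration.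

The comparison is of electronic energies in the gas phase; the two levels differ in how the energy is computed, not in the structures: the geometries are those of B3LYP-D3(BJ)/def2-SVP; a reaction energy is the difference between the separate, relaxed molecules of the two sides. The reaction energy of this step is -43.8 kcal/mol at B3LYP-D3(BJ)/def2-SVP, -34.7 kcal/mol at B3LYP-D3(BJ)/def2-TZVP: a shift of +9.1 kcal/mol. Over 238 counted steps of this class, the same change of level shifts the reaction energy by +8.8 kcal/mol in the median, by +8.0 kcal/mol to +10.1 kcal/mol in eight of ten; among those counted, this step lies inside that span. For a further step of this class, add 8.8 kcal/mol to the value at B3LYP-D3(BJ)/def2-SVP, and the result estimates that step's reaction energy at B3LYP-D3(BJ)/def2-TZVP, with a margin of 1.3 kcal/mol, that span's farthest reach from its median; what the margin covers is the shift's spread among the counted steps, not the error of either level. This step by the rule: -43.8 kcal/mol plus 8.8 kcal/mol comes to -35.0 kcal/mol, against -34.7 kcal/mol at B3LYP-D3(BJ)/def2-TZVP, 0.3 kcal/mol away, inside the margin. With the geometries unchanged, a better level, ωB97M-V/def2-TZVP, gives this step a reaction energy of -46.2 kcal/mol.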